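The forecaster saw the structures, the bonds that change, the level and the medium; it saw no number of the calculation. The step, with labels on the reacting atoms: `CO[C:2](C[CH3:1])=[O:8]>>CO[C:2]1([OH:8])C[CH2:1]1`. C1 is the terminal methyl carbon and carries H1. C2 is the carbonyl carbon, bonded to O8, to the methoxy oxygen and to the methylene carbon that links it to C1. Reading across the arrow: C1-C2 forms, O8-H1 forms, C1-H1 breaks, and C2-O8 drops to a single bond. The drawn product has a three-membered ring, and one ring carbon bears both a hydroxyl group and the methoxy group.

Now the forecast, in short. The forecaster pictured a four-centre arrangement with H1 migrating across the carbon-carbon-oxygen array during ring closure. The forecaster judged such a shift to be electronically unfavourable. The forecaster thought that no neighbouring pi system would weaken C1-H1. The forecaster reasoned that the ester conjugation would be given up with the carbonyl double bond. A barrier in the range of forbidden four-centre hydrogen migrations would be the result. The forecaster expected a strongly uphill step. The forecaster concluded that an uphill step through a cyclic arrangement should have its saddle point late along the path. C1-H1 should be substantially stretched there, and O8-H1 should be fairly short already.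

On to the calculation. For the energies, the level is ωB97M-V/def2-TZVP//B3LYP-D3(BJ)/def2-SVP in the gas phase and the energies are given in electronic energy, unless something else is named; a barrier is counted from the minimum at the reactant end of the path. The mode along the path comes with a single imaginary frequency of 756i cm-1. For the step as a whole the calculation gives a reaction energy of 40.1 kcal/mol in electronic energy between the minima at the two ends of the path at ωB97M-V/def2-TZVP//B3LYP-D3(BJ)/def2-SVP in the gas phase. Then the climb itself, which comes out as a barrier of 90.4 kcal/mol in electronic energy above the minimum at the reactant end of the path at ωB97M-V/def2-TZVP//B3LYP-D3(BJ)/def2-SVP in the gas phase. The blind forecast of 78.0 kcal/mol for the barrier in electronic energy above the minimum at the reactant end of the path at ωB97M-V/def2-TZVP//B3LYP-D3(BJ)/def2-SVP in the gas phase lies 12.4 kcal/mol under the calculated value.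

Geometry next, starting with the breaking bond. The optimised structures have a C1-H1 distance of 1.10 Å at the reactant end of the path and a C1-H1 distance of 2.01 Å at the transition state. The forecast of 1.45 Å for C1-H1 is 0.56 Å shorter than the calculated value. Over on the oxygen, the pair to look at is an O8-H1 distance of 0.97 Å at the product end of the path and an O8-H1 distance of 1.02 Å at the transition state. The forecast of 1.25 Å for O8-H1 is 0.23 Å longer than the calculated value. The third distance to write down is a C1-C2 distance of 2.20 Å, beside a C1-C2 distance of 1.51 Å at the product end of the path.

What does the motion at the top look like? C1-H1 makes up 85% of the stretching of the three forming and breaking bonds in the imaginary mode. O8-H1 makes up 11% of the stretching of the three forming and breaking bonds in the imaginary mode. C1-C2 makes up 4% of the stretching of the three forming and breaking bonds in the imaginary mode.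

Bond orders and charges come next, and for later reference, the bond orders are of Wiberg's kind, in the IAO basis and the charges are IAO charges, at B3LYP-D3(BJ)/def2-SVP. The calculation has a bond order of 0.31 for C1-C2 at the transition state, a bond order of 0.66 for O8-H1 and a bond order of 0.15 for C1-H1. The carbonyl bond stands at a bond order of 1.22 for C2-O8. Charges go in pairs, one atom at a time. The methyl carbon has -0.38 e on C1 at the reactant end of the path, against -0.64 e on C1 at the transition state. The migrating hydrogen has 0.14 e on H1 at the reactant end of the path, against 0.35 e on H1 at the transition state. The oxygen has -0.46 e on O8 at the reactant end of the path, against -0.46 e on O8 at the transition state. The carbonyl carbon has 0.51 e on C2 at the reactant end of the path, against 0.52 e on C2 at the transition state.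

Now the sequence of events. Along the path the bonds change in one stage. Along the path C1-H1 and O8-H1 change together. Along the path C1-H1 changes before C1-C2, and along the path O8-H1 changes before C1-C2. The calculation also assigns a synchronicity of 0.75 at the transition state. How far has each bond come? C1-C2 stands at 32% of its change in bond order at the transition state. O8-H1 stands at 77% of its change in bond order. C1-H1 stands at 84% of its change in bond order. The three forming and breaking bonds have made 64% of their change in bond order on average. As to the position along the path, the blind forecast that the transition state would be late holds: the transition state is late.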